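Look at this step with me: `[CH2:8]([O:11][c:2]1c(-c2cc(-c3c(Cl)cccc3)[nH]n2)c[cH:3][c:9](C)[cH:10]1)[CH:1]=[CH2:4]>>C1=C(c2n[nH]c(-c3ccccc3Cl)c2)[C:2](=[O:11])[C@@H:10]([CH2:4][CH:1]=[CH2:8])[C:9](C)=[CH:3]1`.

The forecaster reasoned that the ring would give up its benzene character here, and that the new cyclohexadienone would repay this only in part. The drawing shows a Claisen shift of an allyl aryl ether.

What can you read off the drawing? In the reactant, O11 joins ring carbon C2 to the allyl group through C8. The ring carries a methyl group on C9 and a pyrazolyl group on the ring carbon next to C2. Which bonds have to change? C4-C10 forms and C8-O11 breaks. In the product, C10 bears the allyl group and O11 is a carbonyl oxygen on C2. There, C1-C8 is a double bond and C4-C1 has dropped to a single bond.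

What of the groups around the ring? The forecaster judged that the methyl group should change the barrier very little. It thought that the pyrazolyl group might help the product slightly. It reasoned that the reactant would enjoy the same conjugation. The forecaster concluded that the barrier should sit near that of the parent allyl phenyl ether.

And what should the transition state look like? The forecaster expected a dissociative structure. It reasoned that attack on a ring carbon would be reluctant. The forecaster concluded that C4-C10 should be long there and that C8-O11 should be clearly stretched.

Now turn to the calculation. Behind coordinates and energies stands OrbMol v2, a neural network potential. One convention for you: barriers count from the minimum at the start of the path, in gas-phase electronic energy, save where noted.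

How high is the climb? The reactant faces a barrier of 35.6 kcal/mol. The blind guess of 37.0 kcal/mol for the barrier proved 1.4 kcal/mol too high. The barrier belongs to one starting conformer.

And the overall energy of the step? Here you have a 6.5 kcal/mol reaction energy, from start to end of the path.

How far have the bonds changed at the saddle point? GFN2-xTB supplied the Wiberg bond orders. The two bonds that form and break show a C4-C10 bond order of 0.36 in the transition state and a C8-O11 bond order of 0.35. In the ring you find a C2-C10 bond order of 1.21, a C10-C9 bond order of 1.23 and a C9-C3 bond order of 1.54. At the carbonyl carbon and in the allyl chain you find an O11-C2 bond order of 1.41, a C4-C1 bond order of 1.47 and a C1-C8 bond order of 1.46.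

What about the distances? Take the bond that breaks. The reactant has a C8-O11 separation of 1.44 Å at the path's reactant end, and the saddle point has C8-O11 at 2.02 Å at the saddle. The forecast of 2.13 Å for C8-O11 proved 0.11 Å too long.

Now take the bond that forms. The product has C4-C10 at 1.56 Å at the product end, and the saddle point has a C4-C10 distance of 2.14 Å in the transition structure. The forecast of 2.33 Å for C4-C10 lay 0.19 Å too long. The potential was fitted to ωB97M-V/def2-TZVPD. A fit to DFT on related steps lowered the energy of the saddle point by three tenths of a kcal/mol.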